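Look at the starting molecule with me, `O=[CH:1][NH:9]N[C:2](O)=[O:7]`. What sits around the reacting atoms? C1 is a formyl carbon: it carries a hydrogen and a doubly bonded oxygen, and it is tied to the nitrogen N9. That nitrogen carries a hydrogen and is bonded to a second nitrogen, which in turn holds C2. And C2 is a carboxyl carbon, with a hydroxyl group on one side and the doubly bonded oxygen O7 on the other.

Now look at the product, `O=[CH:1][O:7][C:2]1(O)N[NH:9]1`. What has to happen to get there? The formyl group leaves its nitrogen: N9-C1 breaks. It lands on the carbonyl oxygen: C1-O7 forms. The freed nitrogen turns to the carboxyl carbon: N9-C2 forms, and with the second nitrogen already attached to both atoms, a ring of three atoms stands in the drawn product. C2-O7 drops to a single bond. You can write the whole step as `O=[CH:1][NH:9]N[C:2](O)=[O:7]>>O=[CH:1][O:7][C:2]1(O)N[NH:9]1`.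

Which atoms take part at the saddle point? C1, N9, C2 and O7, and there the reacting atoms form a ring of four.

The saddle point and the minima on both sides of it were optimised at B3LYP-D3(BJ)/def2-SVP; every other level you will hear about is a single point on those geometries. Before any energy, fix the convention: unless something else is named, an energy here is an electronic energy at B3LYP-D3(BJ)/def2-SVP in the gas phase, and a barrier is counted from the minimum at the reactant end of the path.

How high is the barrier, and how does the product end stand against the reactant end? For the second question the calculation finds a 56.8 kcal/mol reaction energy in electronic energy between the minima at the two ends of the path at B3LYP-D3(BJ)/def2-SVP in the gas phase. For the barrier, take all the levels at once: on the geometries optimised at B3LYP-D3(BJ)/def2-SVP, the saddle point's and those of the minima on both sides, the barrier in electronic energy above the minimum at the reactant end of the path in the gas phase comes to 91.0 kcal/mol at B3LYP-D3(BJ)/def2-SVP, 91.1 kcal/mol at B3LYP/def2-SVP and 86.3 kcal/mol at ωB97M-V/def2-TZVP.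

What does the dispersion term do here? Keep the basis set and look at that term alone: at B3LYP-D3(BJ)/def2-SVP, in electronic energy, the D3(BJ) dispersion term moves the barrier, counted from the minimum at the reactant end of the path, by 0.1 kcal/mol, which counts as about the same. With the term left out, the two ends of the path are separated by a 56.6 kcal/mol reaction energy in electronic energy between the minima at the two ends of the path at B3LYP/def2-SVP//B3LYP-D3(BJ)/def2-SVP in the gas phase.

And what about the remaining level, with its other basis set? There the computed value for the two ends is a 50.1 kcal/mol reaction energy in electronic energy between the minima at the two ends of the path at ωB97M-V/def2-TZVP//B3LYP-D3(BJ)/def2-SVP in the gas phase. As for the barrier, going from B3LYP-D3(BJ)/def2-SVP to ωB97M-V/def2-TZVP//B3LYP-D3(BJ)/def2-SVP, in electronic energy in the gas phase, lowers the barrier, counted from the minimum at the reactant end of the path, by 4.7 kcal/mol.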